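Which atom of the carbonyl group, carbon or oxygen, bonds to the sulfur-bearing carbon of this diene?

I start from the drawing. The diene is `CS/[CH:4]=[CH:5]/[CH:3]=[CH2:6]`. Its chain runs C4, C5, C3, C6, with the methylthio group on C4 and a methylene end at C6. The partner is `Fc1cc(F)cc([CH:9]=[O:8])c1`, with C9 doubly bonded to O8 and a difluorophenyl ring on C9.

The diene has two ends and the carbonyl group has two ends. That gives two pairings. The first is `CS/[CH:4]=[CH:5]/[CH:3]=[CH2:6].Fc1cc(F)cc([CH:9]=[O:8])c1>>CS[C@H:4]1[CH:5]=[CH:3][CH2:6][O:8][C@@H:9]1c1cc(F)cc(F)c1`. Here C4-C9 forms and C6-O8 forms, and the name for this pairing is ortho. The second is `CS/[CH:4]=[CH:5]/[CH:3]=[CH2:6].Fc1cc(F)cc([CH:9]=[O:8])c1>>CS[C@H:4]1[CH:5]=[CH:3][CH2:6][C@@H:9](c2cc(F)cc(F)c2)[O:8]1`. Here C6-C9 forms and C4-O8 forms, and the name for this pairing is meta.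

Both pairings close a six-membered ring with one oxygen in it. The drawn bonds change alike on both. C4-C5 drops to a single bond. C3-C6 drops to a single bond. C9-O8 drops to a single bond. C5-C3 rises to a double bond.

Each pairing also comes as endo and as exo. I compare the drawn products. The exo ortho product `CS[C@H:4]1[CH:5]=[CH:3][CH2:6][O:8][C@@H:9]1c1cc(F)cc(F)c1` and the endo ortho product `CS[C@@H:4]1[CH:5]=[CH:3][CH2:6][O:8][C@@H:9]1c1cc(F)cc(F)c1` differ at C4. The endo meta product `CS[C@H:4]1[CH:5]=[CH:3][CH2:6][C@@H:9](c2cc(F)cc(F)c2)[O:8]1` and the exo meta product `CS[C@H:4]1[CH:5]=[CH:3][CH2:6][C@H:9](c2cc(F)cc(F)c2)[O:8]1` differ at C9. That makes four paths.

I have three questions now. How far has each new bond come at each transition state? How high is each barrier? What do the charges do from path to path?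

I fix the terms for bonds and charges. Charges are IAO charges and bond orders are Wiberg bond orders in the IAO basis, at B3LYP-D3(BJ)/def2-SVP.

I take the exo ortho path. There, C4-C9 has covered 38% of the way to its product bond order at the transition state of the exo ortho path, and C6-O8 has covered 51% of the way to its product bond order.

On to the endo meta path. Which new bond has come further there? At the transition state of the endo meta path, C6-C9 is further along than C4-O8. In figures, C6-C9 has covered 54% of the way to its product bond order at the transition state of the endo meta path, and C4-O8 has covered 27% of the way to its product bond order.

The exo meta path gets the same question. At the transition state of the exo meta path, C4-O8 is less advanced than C6-C9. Here C6-C9 has covered 53% of the way to its product bond order at the transition state of the exo meta path, and C4-O8 has covered 31% of the way to its product bond order.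

Then the endo ortho path. C6-O8 is further along than C4-C9 at the transition state of the endo ortho path. In figures, C6-O8 has covered 55% of the way to its product bond order at the transition state of the endo ortho path, and C4-C9 has covered 33% of the way to its product bond order.

Where does each saddle point stand along its path? The transition state is central in all four paths.

Now the heights. Here the level is ωB97M-V/def2-TZVP//B3LYP-D3(BJ)/def2-SVP in the gas phase, energies are told in electronic energy and a barrier is measured from the separated molecules, save where something else is named. I line up the four paths, in rising order of the barrier in electronic energy above the separated molecules at ωB97M-V/def2-TZVP//B3LYP-D3(BJ)/def2-SVP in the gas phase: the endo meta path, 18.2 kcal/mol; the exo meta path, 20.7 kcal/mol; the endo ortho path, 23.3 kcal/mol; the exo ortho path, 25.0 kcal/mol. The series shows a range of 6.8 kcal/mol between the lowest and the highest value of the barrier in electronic energy above the separated molecules at ωB97M-V/def2-TZVP//B3LYP-D3(BJ)/def2-SVP in the gas phase in the series.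

I hold the meta pairing fixed and set its two shapes side by side. The endo meta path is favoured over the exo meta path, of the paths computed. In numbers, the barrier in electronic energy above the separated molecules at ωB97M-V/def2-TZVP//B3LYP-D3(BJ)/def2-SVP in the gas phase of the exo meta path lies 2.5 kcal/mol above that of the endo meta path.

Next I hold the endo shape fixed and compare the pairings. In the calculation, the barrier in electronic energy above the separated molecules at ωB97M-V/def2-TZVP//B3LYP-D3(BJ)/def2-SVP in the gas phase of the endo ortho path lies 5.1 kcal/mol above that of the endo meta path.

I also want the energy of each whole reaction. I line those up as well, in rising order of the reaction energy in electronic energy between the separate, relaxed molecules of the two sides at ωB97M-V/def2-TZVP//B3LYP-D3(BJ)/def2-SVP in the gas phase: the exo meta path, -28.3 kcal/mol; the endo meta path, -24.7 kcal/mol; the exo ortho path, -23.5 kcal/mol; the endo ortho path, -21.9 kcal/mol.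

Does the reaction energy go along with the barrier here?

Among the four paths, in four of the six pairs that differ in both, the lower barrier in electronic energy above the separated molecules at ωB97M-V/def2-TZVP//B3LYP-D3(BJ)/def2-SVP in the gas phase goes with the lower reaction energy between the separate, relaxed molecules of the two sides, in the other two with the higher: the two do not go one way together.

Now the charges at the transition state. I keep to the two carbonyl atoms. On the exo ortho path I read C9 with a charge of 0.13 e at the transition state of the exo ortho path and O8 with a charge of -0.40 e. The endo meta path shows C9 with a charge of 0.16 e at the transition state of the endo meta path and O8 with a charge of -0.51 e. The exo meta path shows C9 with a charge of 0.15 e at the transition state of the exo meta path and O8 with a charge of -0.49 e. The endo ortho path shows C9 with a charge of 0.12 e at the transition state of the endo ortho path and O8 with a charge of -0.38 e.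

Does the charge on C9 go along with the barrier?

Among the four paths, in every pair that differs in both, the lower barrier in electronic energy above the separated molecules at ωB97M-V/def2-TZVP//B3LYP-D3(BJ)/def2-SVP in the gas phase goes with the more positive charge on C9 at the transition state; in three further pairs the barrier differs though that charge does not.

And the charge on O8?

Among the four paths, in every pair that differs in both, the lower barrier in electronic energy above the separated molecules at ωB97M-V/def2-TZVP//B3LYP-D3(BJ)/def2-SVP in the gas phase goes with the more negative charge on O8 at the transition state; in two further pairs the barrier differs though that charge does not.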